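`F[B-:4](F)([CH2:3][CH:6]=[CH2:2])[N+:8](C1CCCC1)=[CH2:5]>>F[B:4](F)[N:8](C1CCCC1)[CH2:5][CH2:2][CH:6]=[CH2:3]`

`COC(=O)C[N+:8]([B-:4](F)(F)[CH2:3][CH:6]=[CH2:2])=[CH2:5]>>COC(=O)C[N:8]([B:4](F)F)[CH2:5][CH2:2][CH:6]=[CH2:3]`

Read from left to right, both reactions drawn here are of one class: each is a transfer of the allyl group from boron to the imine carbon within the adduct of an allylborane with an imine, over a ring of six, giving an aminoborane.

One thing separates the two structures: the group on N8. The cyclopentyl member carries a saturated ring of five carbons there, joined to N8 through one ring carbon. The (methoxycarbonyl)methyl member carries a methylene there, and that methylene holds a methyl ester group, with the carbonyl carbon one atom away from N8. The rest of the drawing is shared. In each starting molecule, B4 bears two fluorines and an allyl group, with C3 on boron, C6 in the middle and C2 at the alkene end. B4 is also bonded to N8. N8 has a formal positive charge and a double bond to the methylene carbon C5, and B4 has the formal negative charge. In the same step of both reactions, C2-C5 forms and C3-B4 breaks. C2-C6 drops to a single bond, C6-C3 rises to a double bond, and N8-C5 drops to a single bond. The varied group sits directly on N8, one of the six ring atoms, and its own bond to N8 stays intact. Each product is a neutral aminoborane: N8 holds B4 with its two fluorines, the varied group, and a four-carbon chain running C5, C2, C6, C3, ending in the new alkene.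

Each structure is the one optimised at B3LYP-D3(BJ)/def2-SVP, whatever the level of its energy; no lower barrier is named where the two lie within 1.0 kcal/mol; the numbers compared are electronic energies in the gas phase; a barrier means, for both members, the height above the reactant at its lowest located minimum. The members are compared by their boat transition states, and the chair ones are left out.

At B3LYP/def2-SVP the calculation gives 16.0 kcal/mol for the cyclopentyl member and 12.9 kcal/mol for the (methoxycarbonyl)methyl member, a gap of 3.1 kcal/mol with the (methoxycarbonyl)methyl member as the lower.

At B3LYP-D3(BJ)/def2-SVP, the cyclopentyl member has a barrier of 13.8 kcal/mol and the (methoxycarbonyl)methyl member one of 10.6 kcal/mol; the gap is 3.2 kcal/mol, and the lower barrier is the (methoxycarbonyl)methyl member's.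

The barriers move by -2.2 kcal/mol for the cyclopentyl member and by -2.3 kcal/mol for the (methoxycarbonyl)methyl member between B3LYP/def2-SVP and B3LYP-D3(BJ)/def2-SVP; the (methoxycarbonyl)methyl member's barrier less the cyclopentyl member's makes a gap of -3.1 kcal/mol before the change and of -3.2 kcal/mol after, a move of 0.1 kcal/mol.

Over 213 counted pairs, made of 158 reactions of this class, the same change of level moves a barrier by 1.5 kcal/mol in the median and a pair's gap by 0.4 kcal/mol, sizes without sign; eight of ten gaps move by 1.4 kcal/mol or less; of the 131 pairs whose gap is called at B3LYP/def2-SVP, the order at B3LYP-D3(BJ)/def2-SVP is the same in 116, the reverse in none and too close to call in 15; this pair is one of those counted.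

Where a further pair of the class comes in, carry the gap over from B3LYP/def2-SVP to B3LYP-D3(BJ)/def2-SVP unchanged and allow 1.4 kcal/mol, which covers eight cases of ten; against a gap's 0.4 kcal/mol, a barrier's own median move is 1.5 kcal/mol: twice as much or more; these numbers leave aside how near either level comes to the truth.

For this pair the gap's move is 0.1 kcal/mol: within the 1.4 kcal/mol that covers eight cases of ten; and the order stands: the lower barrier is the (methoxycarbonyl)methyl member's at B3LYP/def2-SVP and at B3LYP-D3(BJ)/def2-SVP.

How often such an estimate holds was counted on some computed cases of the class; for further cases it may hold less often.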